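`C[N:1]1[C:2](=[O:7])[C:4](=O)[C:9](Cl)=[C:5]1c1c(F)c(F)c(F)c(F)c1F>>C/[N:1]=[C:5](\c1c(F)c(F)c(F)c(F)c1F)[C:9](Cl)=[C:4]=O.[C-:2]#[O+:7]`

`CC(=O)c1ccc([C:5]2=[C:9](Cl)[C:4](=O)[C:2](=[O:7])[N:1]2C)cc1>>CC(=O)c1ccc(/[C:5]([C:9](Cl)=[C:4]=O)=[N:1]\C)cc1.[C-:2]#[O+:7]`

The two reactions drawn here belong to one class: read from left to right, each is a loss of carbon monoxide from a pyrrole-2,3-dione to an imidoylketene.

Both reactions start from the same core, and its atoms carry the same labels in each. The reactant contains a five-membered ring of one nitrogen and four carbons, with two neighbouring carbonyl groups and one carbon-carbon double bond. N1 bears a methyl group, C2 bears the carbonyl oxygen O7, C4 bears the other carbonyl oxygen, C9 bears a chlorine atom, and C5 is double-bonded to C9 and single-bonded to N1. In both members, N1-C2 and C2-C4 break. C2 leaves with O7 as carbon monoxide, and C2-O7 becomes the triple bond of that molecule. In the open chain, N1-C5 rises to a double bond, C9-C5 drops to a single bond, and C4-C9 rises to a double bond. The one group that is changed sits on C5: in the pentafluorophenyl member it is a phenyl ring with fluorine on all five free positions, and in the 4-acetylphenyl member it is a phenyl ring with an acetyl group para to C5. C5 keeps its neighbours N1 and C9, and N1 is an end of a breaking bond, so the group stands next to a reacting bond. Each member gives carbon monoxide and an imidoylketene, in which N1 keeps its methyl group, C9 its chlorine atom and C5 the changed group.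

Both kinds of energy are asked on one set of geometries, optimised at B3LYP-D3(BJ)/def2-SVP, with the harmonic frequencies from there; the level B3LYP-D3(BJ)/def2-SVP and the gas phase hold for every barrier here; gaps of 1.0 kcal/mol or less are left uncalled; both members' barriers are counted from the reactant at its lowest located minimum; a free energy here means 298.15 K and an ideal gas at 1 atm for every molecule.

In electronic energy one finds a barrier of 48.2 kcal/mol for the pentafluorophenyl member and of 50.4 kcal/mol for the 4-acetylphenyl member: the two lie 2.2 kcal/mol apart, and the pentafluorophenyl member has the lower barrier.

In free energy the calculation gives 43.1 kcal/mol for the pentafluorophenyl member and 45.1 kcal/mol for the 4-acetylphenyl member: the two lie 2.0 kcal/mol apart, and the pentafluorophenyl member has the lower barrier.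

From electronic energy to free energy the pentafluorophenyl member's barrier moves by -5.1 kcal/mol and the 4-acetylphenyl member's by -5.3 kcal/mol; taken as the 4-acetylphenyl member's barrier less the pentafluorophenyl member's, the gap is +2.2 kcal/mol in electronic energy and +2.0 kcal/mol in free energy, a move of 0.2 kcal/mol.

For the 202 pairs counted in this class, which 139 reactions make up, a barrier's move has a median size of 4.6 kcal/mol, a gap's move one of 0.3 kcal/mol, and eight of ten gaps move by no more than 0.8 kcal/mol; counted over the 139 pairs whose gap is called in electronic energy: the same order in free energy in 133, the other order in none, too close to call in 6; this pair is one of those counted.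

When a further pair of the class is taken up, the gap in electronic energy stands for the gap in free energy, give or take 0.8 kcal/mol in eight cases of ten; against a gap's 0.3 kcal/mol, a barrier's own median move is 4.6 kcal/mol: twice as much or more; none of these numbers says how accurate the harmonic treatment is.

This pair's own move of the gap, 0.2 kcal/mol, lies within the 0.8 kcal/mol of eight in ten; and the order stands: the lower barrier is the pentafluorophenyl member's in electronic energy and in free energy.

How often such an estimate holds was counted on some computed cases of the class; for further cases it may hold less often.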